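All the forecaster could see were the drawn structures and the bonds that change. It could see none of the computed numbers. The step on the page: `c1(ncc(CC)cn1)N1CC[N:8](CC1)Cc1ccccc1-c1c[nH]nc1.Fc1ccc([CH2:4][Br:2])cc1>>c1cc(ccc1[CH2:4][N+:8]1(CCN(c2ncc(cn2)CC)CC1)Cc1ccccc1-c1cn[nH]c1)F.[Br-:2]`. N8 is the piperazine nitrogen that carries the substituted benzyl group, and a pyrazole ring sits at the ortho position of that benzyl ring. The other piperazine nitrogen bears the ethylpyrimidine ring. C4 is the benzylic carbon of the fluorobenzyl bromide and carries Br2. N8-C4 forms and C4-Br2 breaks. In the product N8 has four carbon neighbours and a positive charge, and bromide stands alone as an anion. The drawing shows a substitution of halide by a tertiary amine.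

The forecaster reasoned that two neutral molecules must become a cation and an anion. It argued that the transition state must pay for that separation of charge. It expected the open benzylic carbon and a good leaving group to ease the barrier. N8 should also help as a reasonably basic amine nitrogen. The forecaster thought the pyrazole hydrogen could reach around to the departing bromide and offset some of the charge penalty. It expected the ortho-substituted benzyl group on N8 to push the other way. Joining two molecules into one should add a free-energy cost on top of the electronic barrier. For the geometry the forecaster reasoned that bromide would have to stretch away from C4 before N8 was bound. It expected a stretched N8-C4 as well since the benzylic centre should tolerate that.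

Both geometries and energies were obtained with OrbMol v2, a neural network potential. From here on, counting starts at the isolated molecules, in gas-phase free energy (low modes after Grimme, 1 atm and 298 K), except where stated.

How high is the climb? This step has a barrier that comes to 31.2 kcal/mol. The blind forecast of 26.0 kcal/mol for the barrier lies 5.2 kcal/mol under the calculated value. The path started from a single starting conformer.

Now the saddle point itself, which has N8-C4-Br2 at 159° in the transition structure. GFN2-xTB supplied charges and Wiberg bond orders. The two changing bonds carry an N8-C4 bond order of 0.33 at the saddle point and a C4-Br2 bond order of 0.46.

The bond to bromine comes with a C4-Br2 length of 1.97 Å in the path's first minimum and C4-Br2 measuring 2.58 Å at the saddle. The guess of 2.55 Å for C4-Br2 is 0.03 Å shorter than the calculated value. On the nitrogen side the calculation finds N8-C4 measuring 1.53 Å at the product end of the path and N8-C4 measuring 2.02 Å at the saddle. The forecast of 2.05 Å for N8-C4 is 0.03 Å longer than the calculated value. The potential approximates ωB97M-V in def2-TZVPD.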